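How does this dipole add to this alkene, which way round can it go, and how high is the barrier each way?

Let us start from the drawings and take the two molecules in turn. The dipole is `C[N-:2][N+:3]#[C:9]C(F)(F)F`. A methyl group sits on N2, N3 stands in the middle of the chain, and a trifluoromethyl group sits on C9. N2 and C9 are the two ends, and those are the atoms that will take up new bonds. The alkene is `C/[CH:7]=[CH:1]\CC#N`. Its double bond joins C7 and C1. C7 bears a methyl group, and C1 bears a cyanomethyl group, whose cyano group stands one carbon away from the double bond. The two groups are cis.

Now ask how the two molecules can meet. Each end of the dipole needs a carbon of the double bond, and there are two ways to share them out. On path 2 the reaction is `C[N-:2][N+:3]#[C:9]C(F)(F)F.C/[CH:7]=[CH:1]\CC#N>>C[N:2]1[N:3]=[C:9](C(F)(F)F)[C@@H:1](CC#N)[C@H:7]1C`: C9-C1 forms and N2-C7 forms. On path 1 the reaction is `C[N-:2][N+:3]#[C:9]C(F)(F)F.C/[CH:7]=[CH:1]\CC#N>>C[N:2]1[N:3]=[C:9](C(F)(F)F)[C@H:7](C)[C@@H:1]1CC#N`: C9-C7 forms and N2-C1 forms. Both paths make two new bonds, and both close a ring of five atoms holding N2, N3, C9 and the two alkene carbons. In both, C1-C7 drops to a single bond and N3-C9 drops from a triple to a double bond. The two products differ in where the groups end up. Path 2 leaves the cyanomethyl group on the ring carbon next to C9 and the methyl group on the ring carbon next to N2. Path 1 leaves them the other way round.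

Before any calculation, what might one say from the structures? The forecaster reasoned that the trifluoromethyl group would make C9 the electrophilic end of the dipole. The forecaster expected that the methyl group on C7 would polarise the double bond and leave C1 the electron-rich carbon. It expected the cyanomethyl group to leave that polarisation unchanged. The forecaster reasoned that joining C9 to C1 would pair the electron-poor dipole carbon with the electron-rich alkene carbon, and that this pairing would belong to path 2. Next to C9 the cyanomethyl group should sit slightly worse than the methyl group, but the forecaster judged that penalty to be small. The forecaster expected that path 2 would have the lower barrier, and it guessed a definite gap between the two.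

Now to the energies: what follows is electronic energy at ωB97M-V/def2-TZVP on geometries from B3LYP-D3(BJ)/def2-SVP in the gas phase, with each barrier counted from the separated molecules, wherever nothing else is named. The blind forecast that path 2 would have the lower barrier does not hold: the barrier in electronic energy above the separated molecules at ωB97M-V/def2-TZVP//B3LYP-D3(BJ)/def2-SVP in the gas phase on path 1, 4.8 kcal/mol, is lower than that on path 2, 6.7 kcal/mol. On the size of the gap, the blind forecast of 1.5 kcal/mol for the gap by which path 2 would lie below the other, both barriers taken in electronic energy above the separated molecules at ωB97M-V/def2-TZVP//B3LYP-D3(BJ)/def2-SVP in the gas phase, came out 3.4 kcal/mol too large. Setting the two barriers side by side, the barrier in electronic energy above the separated molecules at ωB97M-V/def2-TZVP//B3LYP-D3(BJ)/def2-SVP in the gas phase of path 2 lies 1.9 kcal/mol above that of path 1. Path 1 is favoured over path 2, of the paths computed.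

What do the two transition states look like? At each one the reacting atoms form a ring of five atoms, the ring that the product will keep. For the description of how far the bonds have come, bond orders are Wiberg bond orders in the IAO basis and charges are IAO charges, at B3LYP-D3(BJ)/def2-SVP. The transition state is early in both paths. Path 1 shows C9-C7 at 2.32 Å and N2-C1 at 2.44 Å at the transition state of path 1. Path 2 shows C9-C1 at 2.37 Å and N2-C7 at 2.44 Å at the transition state of path 2. Keep in mind which atoms are named: C9 meets C7 on path 1 and C1 on path 2.

Then look at the alkene carbons, the atoms that swap roles between the paths. The optimised structure of path 1 has a charge of -0.13 e on C7 at the transition state of path 1 and a charge of -0.13 e on C1. On path 2 the calculation has a charge of -0.15 e on C1 at the transition state of path 2 and a charge of -0.10 e on C7. At the ends of the dipole, the two paths are about the same in the charge on C9 and the charge on N2, all at the transition state. Looking on to the two products, the reaction energy in electronic energy between the separate, relaxed molecules of the two sides at ωB97M-V/def2-TZVP//B3LYP-D3(BJ)/def2-SVP in the gas phase on path 1, -75.2 kcal/mol, and that on path 2, -75.5 kcal/mol, are about the same. Finally, the barrier in electronic energy above the separated molecules at B3LYP-D3(BJ)/def2-SVP in the gas phase on path 1, -1.0 kcal/mol, is lower than that on path 2, 0.9 kcal/mol.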